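On the alkene `C[C:6](C)=[CH:9]OC(C)C`, C9 carries one hydrogen and an isopropoxy group, and its neighbour C6 carries two methyl groups. In `[CH2:3]=[N+:1]=[N-:4]`, the methylene end C3 is bonded to the central nitrogen N1, and the terminal nitrogen N4 carries no group at all. The step as drawn is `[CH2:3]=[N+:1]=[N-:4].CC(C)O[CH:9]=[C:6](C)C>>CC(C)O[C@H:9]1[N:4]=[N:1][CH2:3][C:6]1(C)C`. The step drawn here, read from left to right, is a 1,3-dipolar cycloaddition of a diazo compound to an alkene.

Which bonds must change? Across the arrow, C3-C6 forms and N4-C9 forms. C3-N1 drops to a single bond, and C6-C9 drops to a single bond. The product holds a ring of five atoms: C3, C6, C9, N4 and N1.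

Where does the geometry come from? The saddle point and the minima on both sides were optimised at B3LYP-D3(BJ)/def2-SVP in the gas phase, and every other level is a single point on those geometries. At the saddle point the reacting atoms form a ring of five atoms.

How high is the barrier at the geometry's own level? What follows is electronic energy at B3LYP-D3(BJ)/def2-SVP in the gas phase, with each barrier counted from the separated molecules, wherever nothing else is named. The step has a 17.4 kcal/mol barrier above the separated molecules, in electronic energy at B3LYP-D3(BJ)/def2-SVP in the gas phase.

What do the other levels give for this saddle point? The first single point keeps the basis set of the geometry and brings a 24.8 kcal/mol barrier above the separated molecules, in electronic energy at B3LYP/def2-SVP//B3LYP-D3(BJ)/def2-SVP in the gas phase. A change of basis set alone brings a 19.8 kcal/mol barrier above the separated molecules, in electronic energy at B3LYP-D3(BJ)/def2-TZVP//B3LYP-D3(BJ)/def2-SVP in the gas phase. A change of functional on the original basis set brings a 20.8 kcal/mol barrier above the separated molecules, in electronic energy at ωB97X-D/def2-SVP//B3LYP-D3(BJ)/def2-SVP in the gas phase. Both changes at once bring a 21.6 kcal/mol barrier above the separated molecules, in electronic energy at ωB97M-V/def2-TZVP//B3LYP-D3(BJ)/def2-SVP in the gas phase.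

Now the reaction energies. The step has a -31.3 kcal/mol reaction energy between the separate, relaxed molecules of the two sides, in electronic energy at B3LYP-D3(BJ)/def2-SVP in the gas phase. The first single point brings a -24.2 kcal/mol reaction energy between the separate, relaxed molecules of the two sides, in electronic energy at B3LYP/def2-SVP//B3LYP-D3(BJ)/def2-SVP in the gas phase. The change of basis set brings a -26.4 kcal/mol reaction energy between the separate, relaxed molecules of the two sides, in electronic energy at B3LYP-D3(BJ)/def2-TZVP//B3LYP-D3(BJ)/def2-SVP in the gas phase. The change of functional brings a -38.6 kcal/mol reaction energy between the separate, relaxed molecules of the two sides, in electronic energy at ωB97X-D/def2-SVP//B3LYP-D3(BJ)/def2-SVP in the gas phase. Both changes at once bring a -37.4 kcal/mol reaction energy between the separate, relaxed molecules of the two sides, in electronic energy at ωB97M-V/def2-TZVP//B3LYP-D3(BJ)/def2-SVP in the gas phase.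

How large is each shift of the barrier against the geometry's own level? On the dispersion term, at B3LYP-D3(BJ)/def2-SVP, in electronic energy, the D3(BJ) dispersion term lowers the barrier, counted from the separated molecules, by 7.4 kcal/mol. On the basis set, going from B3LYP-D3(BJ)/def2-SVP to B3LYP-D3(BJ)/def2-TZVP//B3LYP-D3(BJ)/def2-SVP, in electronic energy in the gas phase, raises the barrier, counted from the separated molecules, by 2.4 kcal/mol. On the change of functional, going from B3LYP-D3(BJ)/def2-SVP to ωB97X-D/def2-SVP//B3LYP-D3(BJ)/def2-SVP, in electronic energy in the gas phase, raises the barrier, counted from the separated molecules, by 3.4 kcal/mol. On both changes at once, going from B3LYP-D3(BJ)/def2-SVP to ωB97M-V/def2-TZVP//B3LYP-D3(BJ)/def2-SVP, in electronic energy in the gas phase, raises the barrier, counted from the separated molecules, by 4.2 kcal/mol.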